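I start with what is drawn. The alkene partner is `O=C1C=CC(=O)[C:10](Cl)=[CH:1]1`, a six-membered ring with two carbonyl groups. C1 carries a hydrogen, C10 carries the chlorine, and each of them sits next to a carbonyl carbon. The oxidant is `[O:6]=[C:3]([O:2][OH:7])C(F)(F)F`. Its O7 bears H7 and is tied to O2, and C3 carries the trifluoromethyl group and the carbonyl oxygen O6.

Now the bookkeeping. C10-O7 forms and C1-O7 forms, so a three-membered ring closes. O7-O2 breaks. O7-H7 breaks and H7-O6 forms. C10-C1 and C3-O6 drop to single bonds, and C3-O2 rises to a double bond. The products are `O=C1C=CC(=O)[C@@]2(Cl)O[C@@H]12` and `O=C(O)C(F)(F)F`.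

How high is the climb? The forecaster reasoned that the two carbonyl groups and the chlorine make the alkene electron-poor. It reasoned that an electrophilic oxygen transfer would be slowed by this. The forecaster thought that the trifluoromethyl group would make the oxidant more electrophilic and its acid a better leaving group, and that this would compensate in part. For the energy balance, the forecaster argued that a weak peroxide bond and a pi bond would be traded for two strong carbon-oxygen bonds. It expected the small ring and the lost conjugation to take back some of the gain.

I need a convention: barriers are counted from the separated molecules; unless something else is named they are given in electronic energy, in the gas phase, at ωB97M-V/def2-TZVP//B3LYP-D3(BJ)/def2-SVP. For this saddle point I get a barrier of 26.4 kcal/mol in electronic energy above the separated molecules at ωB97M-V/def2-TZVP//B3LYP-D3(BJ)/def2-SVP in the gas phase. On that climb, the blind forecast of 27.0 kcal/mol for the barrier in electronic energy above the separated molecules at ωB97M-V/def2-TZVP//B3LYP-D3(BJ)/def2-SVP in the gas phase lies 0.6 kcal/mol over the calculated value and counts as a hit. The blind forecast of -46.0 kcal/mol for the reaction energy in electronic energy between the separate, relaxed molecules of the two sides at ωB97M-V/def2-TZVP//B3LYP-D3(BJ)/def2-SVP in the gas phase lies 0.9 kcal/mol over the calculated value and counts as a hit.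

Next I keep the geometries and change the level. On the geometries optimised at B3LYP-D3(BJ)/def2-SVP, the saddle point's and those of the minima on both sides, the barrier in electronic energy above the separated molecules in the gas phase comes to 13.3 kcal/mol at B3LYP-D3(BJ)/def2-SVP, 27.4 kcal/mol at M06-2X/6-311+G(d,p), 26.7 kcal/mol at ωB97X-D/def2-TZVP and 26.4 kcal/mol at ωB97M-V/def2-TZVP. I note each shift against the geometry's own level. Going from B3LYP-D3(BJ)/def2-SVP to M06-2X/6-311+G(d,p)//B3LYP-D3(BJ)/def2-SVP, in electronic energy in the gas phase, raises the barrier, counted from the separated molecules, by 14.1 kcal/mol. Likewise, going from B3LYP-D3(BJ)/def2-SVP to ωB97X-D/def2-TZVP//B3LYP-D3(BJ)/def2-SVP, in electronic energy in the gas phase, raises the barrier, counted from the separated molecules, by 13.4 kcal/mol.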